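What can be read off the drawings before anything is computed? One molecule, `CC/[CH:4]=[N+:3](/C)[O-:6]`, has an ethyl group on C4 and a methyl group on N3, with the formal positive charge on N3 and the formal negative charge on O6. The other, `C[C:7](C)=[CH:2]C(F)(F)F`, has two methyl groups on C7 and a trifluoromethyl group on C2, and C2 also keeps one hydrogen.

Which bonds have to change? C4 and O6 must each find a new partner among the two alkene carbons, and that can happen in two ways. One joins C4 to C2 and O6 to C7, as in `CC/[CH:4]=[N+:3](/C)[O-:6].C[C:7](C)=[CH:2]C(F)(F)F>>CC[C@H:4]1[N:3](C)[O:6][C:7](C)(C)[C@H:2]1C(F)(F)F`. The other joins C4 to C7 and O6 to C2, as in `CC/[CH:4]=[N+:3](/C)[O-:6].C[C:7](C)=[CH:2]C(F)(F)F>>CC[C@H:4]1[N:3](C)[O:6][C@@H:2](C(F)(F)F)[C:7]1(C)C`. As drawn, C4-N3 drops to a single bond and C2-C7 drops to a single bond, and each product holds a ring of five atoms. The paths take their names from C2: at carbon when C2 bonds to C4, at oxygen when C2 bonds to O6. Each way of joining comes as an exo and an endo path, and the two products of one way are drawn with opposite configuration at C2. That makes four paths from one pair of molecules.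

What might be anticipated from the drawings alone? The forecaster reasoned that the trifluoromethyl group would pull electron density out of the double bond. It expected that the filled orbital of the molecule with O6 would have its largest lobe on O6 and that the empty orbital of the alkene would have its larger lobe on C7. O6 should then bond to C7, and C4 should bond to C2. The forecaster argued that a new carbon-carbon bond to the fully substituted C7 would be hard to form with an ethyl group on C4. The forecaster expected that the two paths joining C4 to C2 would lie below the two joining C4 to C7. The forecaster reasoned that the trifluoromethyl group would offer only its size and that exo would therefore lie below endo in each pair.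

Unless the sentence names something else, read every energy as electronic energy at ωB97M-V/def2-TZVP on geometries from B3LYP-D3(BJ)/def2-SVP in the gas phase and every barrier as measured from the separated molecules. On the sequence of the four barriers, the blind forecast that the barriers would rise in the order the exo trifluoromethyl-bearing carbon at carbon path, the endo trifluoromethyl-bearing carbon at carbon path, the exo trifluoromethyl-bearing carbon at oxygen path and the endo trifluoromethyl-bearing carbon at oxygen path does not hold: in rising order of the barrier in electronic energy above the separated molecules at ωB97M-V/def2-TZVP//B3LYP-D3(BJ)/def2-SVP in the gas phase: the endo trifluoromethyl-bearing carbon at carbon path, 11.0 kcal/mol; the exo trifluoromethyl-bearing carbon at carbon path, 14.6 kcal/mol; the exo trifluoromethyl-bearing carbon at oxygen path, 19.2 kcal/mol, and the endo trifluoromethyl-bearing carbon at oxygen path, 20.0 kcal/mol, about the same.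

A sceptic will look closely at the pair that joins C4 to C2. The endo trifluoromethyl-bearing carbon at carbon path is favoured over the exo trifluoromethyl-bearing carbon at carbon path, of the paths computed. In numbers, the barrier in electronic energy above the separated molecules at ωB97M-V/def2-TZVP//B3LYP-D3(BJ)/def2-SVP in the gas phase of the exo trifluoromethyl-bearing carbon at carbon path lies 3.6 kcal/mol above that of the endo trifluoromethyl-bearing carbon at carbon path. Does the method used for the geometries give another gap? The check brings a barrier of 4.8 kcal/mol in electronic energy above the separated molecules at B3LYP-D3(BJ)/def2-SVP in the gas phase on the endo trifluoromethyl-bearing carbon at carbon path. Beside it stands a barrier of 8.2 kcal/mol in electronic energy above the separated molecules at B3LYP-D3(BJ)/def2-SVP in the gas phase on the exo trifluoromethyl-bearing carbon at carbon path.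

What do the saddle points look like? For the next questions, by bond order is meant the Wiberg bond order in the IAO basis, by charge the IAO charge, at B3LYP-D3(BJ)/def2-SVP. The calculation has C4-C2 at 2.20 Å and O6-C7 at 2.07 Å at the transition state of the endo trifluoromethyl-bearing carbon at carbon path. O6-C7 and C4-C2 are about equally far along at the transition state of the endo trifluoromethyl-bearing carbon at carbon path, and the transition state of the endo trifluoromethyl-bearing carbon at carbon path is early. The exo counterpart shows C4-C2 at 2.26 Å and O6-C7 at 2.09 Å at the transition state of the exo trifluoromethyl-bearing carbon at carbon path. At the transition state of the exo trifluoromethyl-bearing carbon at carbon path, O6-C7 and C4-C2 are about equally far along, and the transition state of the exo trifluoromethyl-bearing carbon at carbon path is early.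

The other way of joining needs the same questions. Its optimised structures have C4-C7 at 2.16 Å and O6-C2 at 2.08 Å at the transition state of the exo trifluoromethyl-bearing carbon at oxygen path, and C4-C7 at 2.15 Å and O6-C2 at 2.09 Å at the transition state of the endo trifluoromethyl-bearing carbon at oxygen path. The transition state of the exo trifluoromethyl-bearing carbon at oxygen path is central, and the transition state of the endo trifluoromethyl-bearing carbon at oxygen path is central.

Where does the charge sit at these saddle points? C2 carries the trifluoromethyl group on every path. Bonding to C4, it appears as C2 with a charge of -0.27 e at the transition state of the endo trifluoromethyl-bearing carbon at carbon path, and as C2 with a charge of -0.28 e at the transition state of the exo trifluoromethyl-bearing carbon at carbon path. Bonding to O6, it appears as C2 with a charge of -0.15 e at the transition state of the exo trifluoromethyl-bearing carbon at oxygen path, and as C2 with a charge of -0.15 e at the transition state of the endo trifluoromethyl-bearing carbon at oxygen path. Then the atom O6 itself. In rising order of the charge on O6 at the transition state: the endo trifluoromethyl-bearing carbon at carbon path, -0.45 e, and the exo trifluoromethyl-bearing carbon at carbon path, -0.45 e, about the same; the endo trifluoromethyl-bearing carbon at oxygen path, -0.41 e, and the exo trifluoromethyl-bearing carbon at oxygen path, -0.41 e, about the same.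

Does the charge on O6 at the transition state go along with the barrier here?

Among the four paths, in every pair that differs in both, the lower barrier in electronic energy above the separated molecules at ωB97M-V/def2-TZVP//B3LYP-D3(BJ)/def2-SVP in the gas phase goes with the more negative charge on O6 at the transition state; in one further pair the barrier differs though that charge does not.

The next quantity is the reaction energy on each path. In rising order of the reaction energy in electronic energy between the separate, relaxed molecules of the two sides at ωB97M-V/def2-TZVP//B3LYP-D3(BJ)/def2-SVP in the gas phase: the endo trifluoromethyl-bearing carbon at carbon path, -33.6 kcal/mol; the exo trifluoromethyl-bearing carbon at carbon path, -32.3 kcal/mol; the endo trifluoromethyl-bearing carbon at oxygen path, -27.6 kcal/mol; the exo trifluoromethyl-bearing carbon at oxygen path, -26.1 kcal/mol.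

Does the reaction energy go along with the barrier here?

Among the four paths, in every pair that differs in both, the lower barrier in electronic energy above the separated molecules at ωB97M-V/def2-TZVP//B3LYP-D3(BJ)/def2-SVP in the gas phase goes with the lower reaction energy between the separate, relaxed molecules of the two sides.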